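One group separates the two reactions. The trifluoroacetyl member starts from `[O:7]=[C:8]=[CH:6][C:9](=[O:10])C(=O)C(F)(F)F`, the trifluoromethyl member from `[O:7]=[C:8]=[CH:6][C:9](=[O:10])C(F)(F)F`, and the group stands on C9 in both. Each meets the same ketone, `O=C1CCC1`. With labels on the reacting atoms, the trifluoroacetyl reaction is `O=C(C(F)(F)F)[C:9]([CH:6]=[C:8]=[O:7])=[O:10].C1C[C:2](=[O:1])C1>>O=C(C(F)(F)F)[C:9]1=[CH:6][C:8](=[O:7])[O:1][C:2]2(CCC2)[O:10]1`, and the trifluoromethyl reaction is `FC(F)(F)[C:9]([CH:6]=[C:8]=[O:7])=[O:10].C1C[C:2](=[O:1])C1>>FC(F)(F)[C:9]1=[CH:6][C:8](=[O:7])[O:1][C:2]2(CCC2)[O:10]1`.

Where does that group sit? C9 forms no new bond of its own, but it belongs to the reacting chain. O10, bonded to C9, forms a new bond to C2, and C8 forms a new bond to O1. O10-C9, C6-C8 and O1-C2 drop to single bonds and C9-C6 rises to a double bond. The varied group hangs on an atom whose bonds change order, right beside O10.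

What does the change do to the barrier? Unless something else is named, an energy here is an electronic energy at ωB97M-V/def2-TZVP on geometries from B3LYP-D3(BJ)/def2-SVP in the gas phase, and a barrier is counted from the separated molecules. Between the two members, the barrier in electronic energy above the separated molecules at ωB97M-V/def2-TZVP//B3LYP-D3(BJ)/def2-SVP in the gas phase of the trifluoroacetyl member lies 1.1 kcal/mol above that of the trifluoromethyl member. The trifluoroacetyl member has a barrier of 1.5 kcal/mol in electronic energy above the separated molecules at ωB97M-V/def2-TZVP//B3LYP-D3(BJ)/def2-SVP in the gas phase for the trifluoroacetyl member. The trifluoromethyl member has a barrier of 0.5 kcal/mol in electronic energy above the separated molecules at ωB97M-V/def2-TZVP//B3LYP-D3(BJ)/def2-SVP in the gas phase for the trifluoromethyl member.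

Does the swap at C9 show up in O10-C2, the new bond that starts beside it? And what of C8-O1, at the other end of the chain? In the calculation, C8-O1 at the transition state of the trifluoroacetyl member, 1.85 Å, is shorter than O10-C2, 2.26 Å, while O10-C2 at the transition state of the trifluoromethyl member, 2.27 Å, is longer than C8-O1, 1.84 Å.

The next measure is bond order: by bond order is meant the Wiberg bond order in the IAO basis, at B3LYP-D3(BJ)/def2-SVP. Which of the two new bonds has come further in each member? At the transition state of the trifluoroacetyl member, C8-O1 is further along than O10-C2, and C8-O1 is further along than O10-C2 at the transition state of the trifluoromethyl member.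

Where on the path does each transition state stand? The transition state is early in both members. Set side by side, how do the two members compare in their distances, their progress and the evenness of their bond changes? The two members are about the same in the O10-C2 distance, the C8-O1 distance, the mean share of their change in bond order that the two forming bonds have made and the synchronicity, all at the transition state.

Where does the step end, once both new bonds stand in the product? The reaction energy in electronic energy between the separate, relaxed molecules of the two sides at ωB97M-V/def2-TZVP//B3LYP-D3(BJ)/def2-SVP in the gas phase for the trifluoroacetyl member, -28.0 kcal/mol, is higher than that for the trifluoromethyl member, -29.1 kcal/mol.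

One comparison remains, the barriers at the geometries' own level: the barrier in electronic energy above the separated molecules at B3LYP-D3(BJ)/def2-SVP in the gas phase for the trifluoromethyl member, -4.7 kcal/mol, is lower than that for the trifluoroacetyl member, -3.1 kcal/mol.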